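Which groups sit on the reacting atoms in `[CH:1]#[N+:3][NH-:5].C/[N:6]=[CH:8]/CC(F)(F)F>>C[N:6]1[CH:1]=[N:3][NH:5][C@H:8]1CC(F)(F)F`? The step drawn here, read from left to right, is a 1,3-dipolar cycloaddition of a nitrile imine to an imine.

In the nitrile imine `[CH:1]#[N+:3][NH-:5]`, C1 carries one hydrogen and is triple-bonded to N3, which bears the formal positive charge. N5, at the other end, bears the formal negative charge and one hydrogen. In the imine `C/[N:6]=[CH:8]/CC(F)(F)F`, N6 carries a methyl group and is double-bonded to C8. C8 carries one hydrogen and a methylene group, which is joined in turn to a trifluoromethyl group.

What stands on the product side? The single neutral molecule `C[N:6]1[CH:1]=[N:3][NH:5][C@H:8]1CC(F)(F)F` contains a ring of five atoms, running N6, C1, N3, N5, C8 and closing on N6. Its formal charges are gone, and C8 is a stereocentre, drawn with one configuration.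

Which bonds are new, and which are gone? Two bonds are new: C1-N6 forms between the carbon end of the nitrile imine and the imine nitrogen, and N5-C8 forms between the nitrogen end and the imine carbon. No bond is drawn as breaking. C1-N3, triple in the nitrile imine, is a double bond in the product, and N6-C8 drops to a single bond.

The energies are electronic, in the gas phase; one set of geometries, optimised at B3LYP-D3(BJ)/def2-SVP, serves both levels; each reaction energy is taken between the separate, relaxed molecules of the two sides.

For this step the calculation gives a reaction energy of -60.0 kcal/mol at M06-2X/def2-TZVP and of -62.4 kcal/mol at ωB97M-V/def2-TZVP: a shift of -2.4 kcal/mol.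

Over 49 counted steps of this class, the shift has its median at -2.6 kcal/mol; -3.2 kcal/mol to -1.9 kcal/mol holds eight of ten; this step is among those counted and lies inside that span.

On a further step of the class, its reaction energy at M06-2X/def2-TZVP less 2.6 kcal/mol stands for the one at ωB97M-V/def2-TZVP, usually to within 0.7 kcal/mol, that span's farthest reach from its median; the margin tells how well the one level can stand in for the other in this class, not how accurate either is.

Worked on this step, -60.0 kcal/mol less 2.6 kcal/mol makes -62.6 kcal/mol, where ωB97M-V/def2-TZVP gives -62.4 kcal/mol, a gap of 0.2 kcal/mol, inside the margin.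

How often such an estimate holds was counted on some computed cases of the class; for further cases it may hold less often.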